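What has to change in `C[C@@H:9]1[CH:7]=[C:8](C2CC2)[O:4]1>>C/[CH:9]=[CH:7]/[C:8](C1CC1)=[O:4]`, and how high is the barrier for it?

One bond has to break, O4-C9, and no bond forms between atoms that start out apart. As drawn, from left to right, this step is a four-electron ring opening of a 2H-oxete. Three other bonds change their order as drawn: O4-C8 rises to a double bond, C7-C9 rises to a double bond, and C8-C7 drops to a single bond.

Take the reactant atom by atom. Its ring has four atoms, and going round it you meet O4, C8, C7 and C9, with C9 bonded to O4 again at the end of the circuit. O4 has single bonds to two ring carbons, C8 and C9. C8 and C7 share the one double bond of the ring, so the ring oxygen stands on an alkene carbon. C7 carries one hydrogen. C8 carries a cyclopropyl group. C9 is the saturated carbon of the ring: it carries a methyl group and one hydrogen, and with O4 and C7 as its other two neighbours it is a stereocentre, drawn as a single configuration. The bond that breaks is therefore the one joining the oxygen to this stereocentre.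

The cyclopropyl group on C8 and the methyl group on C9 stand outside every change on the list, and each stays on its carbon.

The product is an open chain, a cyclopropyl ketone. O4 is now a carbonyl oxygen bonded to C8 alone, and C7-C9 is an alkene, drawn trans, with the methyl group and the carbonyl carbon on opposite sides. C9 is no longer a stereocentre.

Counted from the reactant at its lowest located minimum; in this class one molecule passes through the saddle point; all at B3LYP-D3(BJ)/def2-SVP, geometries and harmonic frequencies too, as an ideal gas at 298.15 K and 1 atm. Added here are the changes in zero-point energy and thermal enthalpy and the entropy term, which is minus the temperature times the change in entropy. This reaction's barrier: 24.2 kcal/mol in electronic energy, 21.6 kcal/mol in free energy; the correction is -2.6 kcal/mol. One molecule keeps its translation and nearly all its rotation: the entropy term alone comes to -0.9 kcal/mol. In the 212 reactions counted for this class the median correction is -1.9 kcal/mol, four in five from -2.6 kcal/mol to -1.0 kcal/mol; here it lies at the lower end of that range. Among these reactions a correction of -1.9 kcal/mol brought the electronic barrier to the one in free energy, within a margin of 0.9 kcal/mol, in at least four cases in five. Here: 24.2 kcal/mol less 1.9 kcal/mol leaves 22.3 kcal/mol, against 21.6 kcal/mol computed: 0.7 kcal/mol apart, inside the margin.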